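Start with the drawing. In `Cl[c:1]1o[cH:6][cH:5][cH:2]1` the chlorine sits on C1, right beside the ring oxygen, and C6, on the other side of that oxygen, carries a hydrogen. C2 and C5 are the two ring carbons between them. In `O=C[C:8](F)=[CH2:9]` C8 carries the fluorine and the formyl group, and C9 is the methylene end. Neither partner has the same groups at its two reacting ends.

Two bonds form on every path, and there are two ways to pair the atoms. C1-C9 and C6-C8 form in the meta pairing; the exo meta path draws it as `Cl[c:1]1o[cH:6][cH:5][cH:2]1.O=C[C:8](F)=[CH2:9]>>O=C[C@@:8]1(F)[C@H:6]2O[C@:1](Cl)([CH:2]=[CH:5]2)[CH2:9]1`. C1-C8 and C6-C9 form in the ortho pairing; the endo ortho path draws it as `Cl[c:1]1o[cH:6][cH:5][cH:2]1.O=C[C:8](F)=[CH2:9]>>O=C[C@:8]1(F)[C@@:1]2(Cl)O[C@H:6]([CH:5]=[CH:2]2)[CH2:9]1`. Each pairing comes as an exo and an endo path, with the same bonds changing and a different stereoisomer as product: `O=C[C@:8]1(F)[CH2:9][C@@:1]2(Cl)[CH:2]=[CH:5][C@@H:6]1O2` for exo meta, `O=C[C@@:8]1(F)[CH2:9][C@H:6]2[CH:5]=[CH:2][C@:1]1(Cl)O2` for endo ortho, `O=C[C@:8]1(F)[CH2:9][C@H:6]2[CH:5]=[CH:2][C@:1]1(Cl)O2` for exo ortho, `O=C[C@@:8]1(F)[CH2:9][C@@:1]2(Cl)[CH:2]=[CH:5][C@@H:6]1O2` for endo meta. The remaining bookkeeping is shared. C2-C5 rises to a double bond, C1-C2 drops to a single bond, C5-C6 drops to a single bond, and C8-C9 drops to a single bond. The reacting atoms form a ring of six atoms at every transition state.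

Open points, then. Which barrier goes with which of the four paths? Is there any gap to speak of between meta and ortho, or between exo and endo? By bond order is meant the Wiberg bond order in the IAO basis, at B3LYP-D3(BJ)/def2-SVP. And at each transition state, which of the two new bonds has come further?

Go through the four in turn, looking at the forming pair as a whole for now. The exo meta path forms C1-C9 and C6-C8, and on average the two forming bonds stand at 42% of their change in bond order at the transition state of the exo meta path. The endo ortho path pairs C1 with C8 and C6 with C9, and on average the two forming bonds stand at 41% of their change in bond order at the transition state of the endo ortho path. The exo ortho path uses that pairing too, and on average the two forming bonds stand at 41% of their change in bond order at the transition state of the exo ortho path. The endo meta path goes back to C1 with C9, and on average the two forming bonds stand at 42% of their change in bond order at the transition state of the endo meta path.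

Now the heights. What follows is electronic energy at ωB97M-V/def2-TZVP on geometries from B3LYP-D3(BJ)/def2-SVP in the gas phase wherever nothing else is named, with each barrier counted from the separated molecules. In rising order of the barrier in electronic energy above the separated molecules at ωB97M-V/def2-TZVP//B3LYP-D3(BJ)/def2-SVP in the gas phase: the exo meta path, 18.8 kcal/mol, and the endo meta path, 19.1 kcal/mol, and the endo ortho path, 19.1 kcal/mol, and the exo ortho path, 19.6 kcal/mol, about the same. The four paths span a range of 0.8 kcal/mol between the lowest and the highest value of the barrier in electronic energy above the separated molecules at ωB97M-V/def2-TZVP//B3LYP-D3(BJ)/def2-SVP in the gas phase in the series. For the lowest path of each pairing in that list, the exo meta path and the endo ortho path lie too close to name a winner. In numbers, the barrier in electronic energy above the separated molecules at ωB97M-V/def2-TZVP//B3LYP-D3(BJ)/def2-SVP in the gas phase of the endo ortho path and that of the exo meta path lie 0.3 kcal/mol apart, which counts as about the same. What about the reaction energies of the four paths? In rising order of the reaction energy in electronic energy between the separate, relaxed molecules of the two sides at ωB97M-V/def2-TZVP//B3LYP-D3(BJ)/def2-SVP in the gas phase: the exo meta path, -16.5 kcal/mol, and the endo meta path, -16.4 kcal/mol, and the exo ortho path, -16.2 kcal/mol, and the endo ortho path, -15.6 kcal/mol, about the same.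

Back to the transition states, one question at a time. How even are the two forming bonds at each one? In rising order of the synchronicity at the transition state: the endo ortho path, 0.49, and the exo ortho path, 0.51, about the same; the exo meta path, 0.65, and the endo meta path, 0.66, about the same. Where does each transition state stand along its path? The transition state is central in all four paths.

Which new bond has come further, then? At the transition state of the exo meta path, C6-C8 is less advanced than C1-C9. Bond by bond, C1-C9 has covered 56% of the way to its product bond order at the transition state of the exo meta path, and C6-C8 has covered 27% of the way to its product bond order. At the transition state of the endo ortho path, C6-C9 is further along than C1-C8. Bond by bond, C1-C8 has covered 20% of the way to its product bond order at the transition state of the endo ortho path, and C6-C9 has covered 62% of the way to its product bond order. The exo partner of that path is next: at the transition state of the exo ortho path, C1-C8 is less advanced than C6-C9. Here C1-C8 has covered 21% of the way to its product bond order at the transition state of the exo ortho path, and C6-C9 has covered 61% of the way to its product bond order. For the remaining meta path, C1-C9 is further along than C6-C8 at the transition state of the endo meta path. Here C1-C9 has covered 57% of the way to its product bond order at the transition state of the endo meta path, and C6-C8 has covered 28% of the way to its product bond order.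

Last item, for later comparison: one more barrier for each path. The exo meta path has a 13.7 kcal/mol barrier in electronic energy above the separated molecules at B3LYP-D3(BJ)/def2-SVP in the gas phase on the exo meta path. The endo ortho path shows a 13.1 kcal/mol barrier in electronic energy above the separated molecules at B3LYP-D3(BJ)/def2-SVP in the gas phase on the endo ortho path. The exo ortho path comes to a 13.1 kcal/mol barrier in electronic energy above the separated molecules at B3LYP-D3(BJ)/def2-SVP in the gas phase on the exo ortho path. The endo meta path has a 14.6 kcal/mol barrier in electronic energy above the separated molecules at B3LYP-D3(BJ)/def2-SVP in the gas phase on the endo meta path.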